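In `CC(=O)[N-:4][N+:1](C)=[CH2:7].COC(=O)[CH:9]=[CH2:3]>>COC(=O)[C@@H:9]1[CH2:7][N:1](C)[N:4](C(C)=O)[CH2:3]1`, the bonds to be made are C7-C9 and N4-C3, and none is broken outright. C7-N1 drops to a single bond, and C9-C3 drops to a single bond. The molecule on the left is an open chain. An acetyl group sits on N4, N4 is bonded directly to N1, N1 carries a methyl group, and N1 is double-bonded to the methylene carbon C7. As drawn, N4 holds the formal negative charge and N1 the formal positive charge. The molecule on the right is methyl acrylate. Its C3 is a bare methylene end, and its C9 carries one hydrogen and the methyl ester group.

As drawn, from left to right, this step is a 1,3-dipolar cycloaddition of an azomethine imine to an alkene.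

Now read the reacting atoms one at a time. C7 carries two hydrogens and has N1 as its neighbour, and N1 bears the methyl group. C3 also carries two hydrogens and has C9 as its neighbour. N4 has the acetyl carbonyl carbon bonded directly to it. C9 has the ester carbonyl carbon bonded directly to it. The new bonds pair these atoms off: the methylene carbon of the azomethine imine goes to the alkene carbon that holds the ester, and the acetyl-bearing nitrogen goes to the methylene end of the alkene.

The product `COC(=O)[C@@H:9]1[CH2:7][N:1](C)[N:4](C(C)=O)[CH2:3]1` is a saturated five-membered ring with two neighbouring nitrogens. Going round it, one meets C9, C7, N1, N4 and C3, and then C9 again. So the carbon with the ester group stands between two ring methylene carbons, the methyl-bearing nitrogen is bonded to C7, and the acetyl-bearing nitrogen is bonded to C3. The two formal charges of the left-hand molecule are gone from the drawn product, and both nitrogens keep their groups. C9 keeps its ester group and its hydrogen, and it is the one stereocentre drawn. The transition state of this step is the exo form, and in it the ester carbonyl group is s-cis to the reacting C9-C3 double bond.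

How far a bond has come means the share that it has made of its change in Wiberg bond order between the path's two ends; energies are electronic, at B3LYP-D3(BJ)/def2-SVP, in the gas phase, counted from the complex of the two partners. 3.8 kcal/mol is the barrier, -39.3 kcal/mol the reaction energy. At the saddle point C7-C9 measures 2.43 Å (bond order 0.24) and N4-C3 measures 2.12 Å (bond order 0.35). At the saddle point the two forming bonds have come 28% of their way on the mean; its class, 120 steps computed alike, has a median of 31%, with eight of ten from 27% to 34%: this step lies at the lower edge of that span, within a point of its end. Of these steps the half with a reaction energy of -37.5 kcal/mol or under has its saddle points at a median of 31%, the other half at 32%: within a point of each other: in this class the two halves do not part; this step is of the more downhill half. Over 87 classes computed alike the classes' saddle points lie at a median of 27% in the most downhill third of the classes, by their median reaction energies (-107.9 kcal/mol to -31.5 kcal/mol), of 39% in the middle third and of 51% in the third at the uphill end (-9.5 kcal/mol to +39.7 kcal/mol); this step's class, at -37.5 kcal/mol, stands in the first third; for related steps textbooks know this direction, the more downhill the earlier the saddle point, as the Hammond postulate. In this step's class the bonds have come within 4 points of the class's median in eight of ten or more of the steps: so much to allow for on a next step of the class.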